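The forecaster could see the structures, the bonds that change, the level, the medium and the question put to it. It could see no number of the calculation. It had no barrier, no length and no charge in hand. I start where it started, from the drawing: `Clc1ccc(/[CH:9]=[S+:5]/[O-:3])cc1.C[C:1]#[C:4]Br>>C[C:1]1=[C:4](Br)[C@@H:9](c2ccc(Cl)cc2)[S:5][O:3]1`. As drawn, from left to right, this step is a 1,3-dipolar cycloaddition of a sulfine (a thiocarbonyl oxide) to an alkyne. Partner A is `[O-:3]/[S+:5]=[CH:9]/c1ccc(Cl)cc1`, which bears O3, S5 and C9, and partner B is `C[C:1]#[C:4]Br`, which bears C1 and C4.

I read the drawing first. C9 carries the chloroaryl group and is bonded to S5. S5 is bonded to O3. C4 carries the bromine. C1 carries the methyl group. Two bonds form, C9-C4 and O3-C1. C9-S5 drops to a single bond. The triple bond C4-C1 stands as a double bond in the product. The new ring has five atoms: C1, C4, C9, S5 and O3.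

Now the forecaster's reasoning. The forecaster reasoned that this alkyne would be a poor dipolarophile because bending its linear triple bond would cost distortion energy. It thought the bromine would offer modest activation. It judged the sulfine a reactive and weakly stabilized dipole. The forecaster weighed these points and guessed one figure for the barrier. The forecaster expected C9-C4 to be the shorter of the two forming bonds. It reasoned that O3-C1 would lag because the oxygen terminus would be harder. It assumed that both bonds would still be well beyond their final lengths. It pictured the alkyne already bent and the dipole partly pyramidalized. It concluded that the transition state would sit in the middle of the path.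

Now the calculation. The path has a single stage. Its saddle point has a single imaginary frequency of 389i cm-1. I take the carbon-carbon bond at that point. The optimised structure has C9-C4 measuring 2.27 Å at the transition state. The forecast of 2.20 Å for C9-C4 came out 0.07 Å too short, which counts as a hit. Now the carbon-oxygen bond. Here the geometry gives O3-C1 measuring 2.19 Å. The forecast of 2.40 Å for O3-C1 came out 0.21 Å too long. The guess that C9-C4 would be the shorter of the two forming bonds does not hold. For comparison I look at the finished ring, which has C9-C4 measuring 1.51 Å at the product end of the path and O3-C1 measuring 1.36 Å.

How far have the bonds come at the saddle point? I need a yardstick for that. By bond order is meant the Wiberg bond order in the IAO basis, by charge the IAO charge, at B3LYP-D3(BJ)/def2-SVP. I note C9-C4 with a bond order of 0.30 at the transition state and O3-C1 with a bond order of 0.26. The bonds of the starting partners stand as C9-S5 with a bond order of 1.30, C4-C1 with a bond order of 2.41 and O3-S5 with a bond order of 1.15. On average the two forming bonds stand at 27% of their change in bond order. The blind forecast that the transition state would be central does not hold: the saddle point is early.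

Now energy. I commit to one convention. Energies are given in electronic energy at ωB97M-V/def2-TZVP//B3LYP-D3(BJ)/def2-SVP in the gas phase, unless something else is named, and a barrier is counted from the separated molecules. Each partner has to change shape to reach the saddle point. The electronic distortion energy of partner B at B3LYP-D3(BJ)/def2-SVP in the gas phase, 12.8 kcal/mol, is larger than that of partner A, 9.1 kcal/mol. Against that cost I set an electronic interaction energy of -13.5 kcal/mol between the two distorted partners at the transition state at B3LYP-D3(BJ)/def2-SVP in the gas phase. Which orbital pair lies closer? The gap from the HOMO of partner A to the LUMO of partner B at B3LYP-D3(BJ)/def2-SVP, 6.6 eV, is larger than the gap from the HOMO of partner B to the LUMO of partner A at B3LYP-D3(BJ)/def2-SVP, 4.1 eV. Next I take the step as a whole. From end to end it comes with a -58.3 kcal/mol reaction energy in electronic energy between the separate, relaxed molecules of the two sides at ωB97M-V/def2-TZVP//B3LYP-D3(BJ)/def2-SVP in the gas phase. Last comes the climb itself. On the geometries optimised at B3LYP-D3(BJ)/def2-SVP, the saddle point's and those of the minima on both sides, the barrier in electronic energy above the separated molecules in the gas phase comes to 8.3 kcal/mol at B3LYP-D3(BJ)/def2-SVP, 17.7 kcal/mol at B3LYP/6-31G(d), 15.2 kcal/mol at B3LYP-D3(BJ)/def2-TZVP, 15.2 kcal/mol at PBE0-D3(BJ)/def2-TZVP and 17.8 kcal/mol at ωB97M-V/def2-TZVP. The blind forecast of 20.0 kcal/mol for the barrier in electronic energy above the separated molecules at ωB97M-V/def2-TZVP//B3LYP-D3(BJ)/def2-SVP in the gas phase came out 2.2 kcal/mol too high.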